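`N#C/[CH:6]=[CH:8]\[CH2:9][N:3]=[N+:7]=[N-:4]`

N4-C6 has to be made and N3-C9 has to be broken in `N#C/[CH:6]=[CH:8]\[CH2:9][N:3]=[N+:7]=[N-:4]>>N#C[C@H:6]([CH:8]=[CH2:9])[N:4]=[N+:7]=[N-:3]`: what are the two molecules, and what does the calculation give for this step and for a further step of its class? The step drawn here, read from left to right, is a [3,3]-sigmatropic shift of an allylic azide (Winstein rearrangement). The reactant is an open-chain allylic azide. Its chain runs from C9, a methylene carbon bearing the azide through N3, to C8 and on to C6, which carries the cyano group and one hydrogen. C6 and C8 are joined by a double bond, with the cyano group and C9 drawn cis across it. In the azide, N7 is the central nitrogen with the positive formal charge, and the terminal N4 bears the negative one. The product is an allylic azide with the azide on C6 through N4, and its terminal N3 bears the negative formal charge. C6 is a stereocentre there, C8-C6 drops to a single bond, and C9-C8 rises to a double bond with C9 as a methylene end. The comparison is of electronic energies in the gas phase; by reaction energy is meant the difference between the reactant and the product, each at its lowest located minimum; the geometries come from B3LYP-D3(BJ)/def2-SVP and stay the same at both levels. The reaction energy of this step is 6.9 kcal/mol at B3LYP-D3(BJ)/def2-SVP, 4.8 kcal/mol at ωB97M-V/def2-TZVP: a shift of -2.1 kcal/mol. Within the class, over 108 counted steps, shifts run from -2.5 kcal/mol to -0.5 kcal/mol in eight cases of ten, with a median of -1.6 kcal/mol; among those counted, this step lies inside that span. Given a further step of the class, take 1.6 kcal/mol off its reaction energy at B3LYP-D3(BJ)/def2-SVP to estimate the one at ωB97M-V/def2-TZVP; 1.1 kcal/mol is the margin, as far as that span reaches from the median; what the margin covers is the shift's spread among the counted steps, not the error of either level. For this step the rule yields 6.9 kcal/mol less 1.6 kcal/mol, that is 5.3 kcal/mol; at ωB97M-V/def2-TZVP the calculation gives 4.8 kcal/mol, 0.5 kcal/mol away, inside the margin.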